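How high is the barrier when the fluorophenyl ring swings about its bond to the fused rings? Let us begin with the drawing, and the answer will come at the end of the walk.

`COc1ccc(C2=[N:8][n:2]3c(n[n:9][c:1]3-[c:7]3[cH:4]ccc[c:5]3[F:6])SC2)cc1O[C@@H]1CCOC1`

The origin of both energies and geometries is OrbMol v2, a neural network potential. Read the molecule from one end. A benzene ring carries a methoxy group and, on the neighbouring carbon, an oxygen leading to a tetrahydrofuran ring. That benzene ring is attached to a thiadiazine ring, which holds a sulfur, a methylene group and N8, and which shares an edge, at N2, with a triazole ring. In the triazole, C1 sits between N2 and N9, and from C1 the bond C1-C7 leads out to the fluorophenyl ring. That bond is our axis, and the benzene ring with its ether lies at the far end of the molecule from it. The step is a turn around the bond between two aromatic rings, by way of the flat form. Next to the axis, N2 belongs to a fused ring, N9 is bare, C5 bears a fluorine and C4 bears a hydrogen. Keep an eye on N8 as well: it is bonded to N2 and belongs to the thiadiazine ring.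

The drawing leaves several questions open. Which atoms meet as the rings pass? How far do the ring planes turn? What comes nearest on each edge at the transition state? Does the axis stretch on the way? How much energy does the passage take, and do the two ends differ?

Going through the plane brings N2 past C4 and N9 past C5. The angle between the two ring planes goes from about 50° at the start to 5° in the transition state and to about 55° at the end. The torsion angle N2-C1-C7-C5 measures -173° at the saddle. Now take the edges one at a time. On the edge where N2 faces C4, the closest contact at the transition state is N8···H4 at 2.20 Å. On the edge where N9 faces C5, the closest contact at the transition state is N9···F6 at 2.66 Å. At the transition state the angle N9-C1-C7 comes to 125°; it is 128° at the start and 127° at the end. C1-C7 is 1.47 Å at all three points. The potential imitates ωB97M-V with def2-TZVPD. With the shape in hand, we return to the opening question. Numbers mean gas-phase electronic energy, measured from the first minimum. The passage costs a 3.2 kcal/mol barrier. The path started from one starting conformer. End minus start is 0.6 kcal/mol, too little to call one the lower. One boundary of this walk remains to be named. A second flat form, N2 beside C5, was left out.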